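This case begins with a forecaster who saw the drawn structures, the bonds that change, the level and the medium, and who saw no number of the calculation. The reaction as drawn is `C[C:4](=O)[C@@H:9](N)/[C:2](N)=[CH:6]\C>>C[C:4](=O)[C@H:6](C)/[C:2](N)=[CH:9]\N`. In the reactant the acetyl carbon C4 is bonded to C9, which also bears an amino group and is attached to C2. C2 carries a second amino group and is double-bonded to C6, which bears a methyl group. In the product the acetyl group stands on C6, and the drawn double bond joins C2 and C9. In this step C4-C6 forms and C9-C4 breaks, while C9-C2 rises to a double bond and C2-C6 drops to a single bond. The reacting atoms C4, C9, C2 and C6 make up a ring of four atoms at the transition state.

The forecaster reasoned that C4 would have to bridge C9 and C6 and that the three-carbon fragment would take on allylic character. It reasoned that the amino group on C2 would feed density into this unit and that the amino group on C9 would ease the loosening of C9-C4. The forecaster thought the carbonyl at C4 could accept density, and it argued that this push-pull character would lower the cost of a concerted shift. The forecaster judged that a carbon bridging an allyl unit would overlap poorly, so the barrier should stay high. The forecaster expected both partial bonds to C4 to be long, since C4 should hover above the allyl plane. The forecaster reasoned that the product would gain conjugation, so the step should run somewhat downhill. The forecaster concluded that the forming C4-C6 bond would be slightly longer than the breaking C9-C4 bond, and it judged that the transition state would be central.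

The energies come first. Barriers are counted from the minimum at the reactant end of the path; unless something else is named they are given in electronic energy, in the gas phase, at ωB97M-V/def2-TZVP//B3LYP-D3(BJ)/def2-SVP. The calculation gives a barrier of 48.2 kcal/mol in electronic energy above the minimum at the reactant end of the path at ωB97M-V/def2-TZVP//B3LYP-D3(BJ)/def2-SVP in the gas phase. The blind forecast of 42.0 kcal/mol for the barrier in electronic energy above the minimum at the reactant end of the path at ωB97M-V/def2-TZVP//B3LYP-D3(BJ)/def2-SVP in the gas phase was 6.2 kcal/mol too low. The step as a whole has a reaction energy in electronic energy between the minima at the two ends of the path at ωB97M-V/def2-TZVP//B3LYP-D3(BJ)/def2-SVP in the gas phase that comes to -2.7 kcal/mol.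

The geometry comes next, beginning with the bond that forms. The optimised path holds a C4-C6 distance of 1.53 Å at the product end of the path and a C4-C6 distance of 1.85 Å at the transition state. The forecast of 2.25 Å for C4-C6 was 0.40 Å too long. The bond that breaks starts from a C9-C4 distance of 1.54 Å at the reactant end of the path and passes through a C9-C4 distance of 1.84 Å at the transition state. The forecast of 2.15 Å for C9-C4 was 0.31 Å too long. Side by side, C4-C6 at the transition state, 1.85 Å, and C9-C4, 1.84 Å, are about the same.

On the electronic side, the charges are IAO charges and the bond orders are of Wiberg's kind, in the IAO basis, at B3LYP-D3(BJ)/def2-SVP. The carbon that migrates appears with C4 with a charge of 0.39 e at the reactant end of the path and C4 with a charge of 0.32 e at the transition state. The carbon it leaves appears with C9 with a charge of -0.04 e at the reactant end of the path and C9 with a charge of -0.11 e at the transition state. The carbon it reaches appears with C6 with a charge of -0.21 e at the reactant end of the path and C6 with a charge of -0.21 e at the transition state.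

The bonds to the migrating carbon stand at C4-C6 with a bond order of 0.58 and C9-C4 with a bond order of 0.59. The three-carbon frame carries C9-C2 with a bond order of 1.09 and C2-C6 with a bond order of 1.16. C4-C6 has covered 60% of the way to its product bond order, and C9-C4 has covered 38% of the way to its product bond order. At the transition state, C4-C6 is further along than C9-C4. On average the two forming and breaking bonds stand at 49% of their change in bond order at the transition state, and the calculation assigns a synchronicity of 0.77 at the transition state. Along the path the bonds change in one stage. On the look of the transition state, the blind forecast that the transition state would be central holds: the saddle point is central.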